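The question is which bonds change in the step `C/[N+:7]([CH2-:3])=[CH:5]\[C:2](C)=O.C[C:6]#[C:8]c1ccoc1>>C[N:7]1[CH2:3][C:8](c2ccoc2)=[C:6](C)[C@H:5]1[C:2](C)=O`, and how the computed barrier of this step stands in its class.

Two bonds have to be made, C5-C6 and C3-C8, and the triple bond C6-C8 drops to a double bond. As drawn, from left to right, this step is a 1,3-dipolar cycloaddition of an azomethine ylide to an alkyne.

The ylide is `C/[N+:7]([CH2-:3])=[CH:5]\[C:2](C)=O`. Its chain starts at C3, a methylene end with the formal negative charge, and runs to N7, which holds the formal positive charge and a methyl group and is joined by a double bond to C5. C5 bears one hydrogen and an acetyl group, whose carbonyl carbon is C2. The alkyne is `C[C:6]#[C:8]c1ccoc1`. C6 carries a methyl group, and C8 carries a furan ring, bonded through a ring carbon that is not adjacent to the ring oxygen. No bond has to break outright in either molecule. As drawn, the methylene end C3 pairs with the furan-bearing carbon C8, and C5 pairs with the methyl-bearing carbon C6.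

The product is `C[N:7]1[CH2:3][C:8](c2ccoc2)=[C:6](C)[C@H:5]1[C:2](C)=O`, with a five-membered ring of N7, C3, C8, C6 and C5. N7 is now a neutral amine nitrogen, singly bonded to its methyl group, C3 and C5. C5 is a stereocentre, bonded to hydrogen, N7, C6 and C2.

Nothing was optimised in a solvent model: the gas-phase geometries are kept, and the energy in such a model is computed on them as they are; every barrier is taken from the separated molecules; the level is B3LYP-D3(BJ)/def2-SVP throughout, and the kind of energy is electronic. From the gas phase to a conductor-like polarizable continuum model of toluene this step's barrier goes from 4.3 kcal/mol to 5.9 kcal/mol: a change of +1.6 kcal/mol. With 208 steps of this class counted, eight of ten shifts lie from +1.0 kcal/mol to +1.8 kcal/mol, around a median of +1.5 kcal/mol; this step belongs to those counted and lies within that span. Where a further step of this class comes in, its barrier in the gas phase plus 1.5 kcal/mol stands for the one in the conductor-like model of toluene; the margin on that is 0.5 kcal/mol, the span's greatest distance from the median; the margin is on the shift alone, not on how true the continuum model is. Taking this step as the case, 4.3 kcal/mol plus 1.5 kcal/mol is 5.8 kcal/mol; the barrier computed in the conductor-like model of toluene is 5.9 kcal/mol, a distance of 0.1 kcal/mol, inside the margin; had nothing been added, 1.6 kcal/mol would lie between the two.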